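`[CH:7]#[CH:3].c1ccc2c(c1)O[B:2]([Cl:4])O2`

Reacting atoms, as drawn. On one side sits acetylene: C7 and C3 joined by a triple bond, one hydrogen on each. On the other sits chlorocatecholborane: B2 carries Cl4 and two oxygens, and those oxygens close a five-membered ring with boron and two benzene carbons, fused to the benzene ring. B2 has three neighbours here, and none of them is carbon. The step as drawn is `[CH:7]#[CH:3].c1ccc2c(c1)O[B:2]([Cl:4])O2>>c1ccc2c(c1)O[B:2](/[CH:7]=[CH:3]\[Cl:4])O2`. As drawn, from left to right, this step is a haloboration of an alkyne, boron and the halogen adding to one side over four centres.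

Cl4 is the atom that changes partner: B2-Cl4 breaks and C3-Cl4 forms. At the other alkyne carbon, C7-B2 forms. C7-C3, triple in the alkyne, is a double bond in the product. New in the product: C7 bears the boron ring and a hydrogen, C3 bears chlorine and a hydrogen, and boron and chlorine stand cis across that double bond.

Geometries from B3LYP-D3(BJ)/def2-SVP; on them electronic energies in the gas phase, barriers from the separated molecules. -4.9 kcal/mol: by so much this step's barrier moves from B3LYP/def2-SVP, 31.1 kcal/mol, to B3LYP-D3(BJ)/def2-SVP, 26.2 kcal/mol. That move has a median of -8.0 kcal/mol in its class (53 steps computed alike) and runs from -10.4 kcal/mol to -6.1 kcal/mol in eight of ten: this step lies over the upper end of that span. For a next step of this class computed alike, add the class's median to its barrier at B3LYP/def2-SVP and allow 2.4 kcal/mol either way for the barrier at B3LYP-D3(BJ)/def2-SVP: of the steps counted, eight of ten or more bear that out. This step's own barriers, 31.1 kcal/mol at B3LYP/def2-SVP and 26.2 kcal/mol at B3LYP-D3(BJ)/def2-SVP, differ by 4.9 kcal/mol; the sum with the median, 23.1 kcal/mol, is 3.1 kcal/mol off, outside the allowance. This step belongs to the 53 steps counted.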